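Let us begin with what we have drawn on the board: `n1ccc(Oc2c(cc(cc2C)[C:7]#[CH:5])C)nc1Nc1ccc(C#N)cc1.[N+:9](=[N:3]C1CCCCC1)=[N-:8]>>Cc1cc(cc(C)c1Oc1ccnc(Nc2ccc(C#N)cc2)n1)-[c:7]1[n:8][n:9][n:3]([cH:5]1)C1CCCCC1`. On the left, the substrate carries a terminal alkyne. C7 is triple-bonded to C5, C5 bears a hydrogen, and C7 sits on an aryl ring with two methyl groups. In the cyclohexyl azide, we see N3 on the cyclohexyl ring, N9 in the middle of the chain and N8 at its terminus. On the right, the product has a new ring of five atoms. Across the arrow, C5-N3 forms, and C7-N8 forms as well.

Read left to right, the step is a cycloaddition of an azide to a terminal alkyne that gives the 1,4-triazole.

Before we write any number, let us put a forecast on the board. The forecaster had the drawings, the bonds that change, the method and what was asked, but no number. The forecaster reasoned that both bonds should form in one step, through a bent azide and a bent alkyne. It thought the barrier would come mainly from the cost of distorting both partners, especially from bending the azide. The forecaster expected orbital interaction to repay only part of that cost. The forecaster judged that the aryl group on C7 would offer some conjugation, and it thought the aryloxy group and the two methyl groups would have a small electronic effect on the alkyne. The forecaster reasoned that the large substrate could hold the azide by dispersion before reaction, and that part of this hold would be lost at the saddle point. That loss should raise the barrier a little.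

For the bonds, the forecaster reasoned that the bond to the substituted nitrogen should run ahead of the bond to the terminal nitrogen. It expected C5 to approach N3 closely, and it thought the aryl group on C7 would keep its conjugation longer. The forecaster concluded that C5-N3 should be the shorter of the two at the transition state and C7-N8 the longer.

Now we turn to the calculation. Energies and geometries were computed with a neural network potential named OrbMol v2. The potential mimics ωB97M-V with def2-TZVPD. A small network taught on like steps at the potential's target DFT level corrected geometries and energies alike. For everything we write up from here, the measure is gas-phase electronic energy, from the partners' complex. Comparing the two sides of the arrow, we note a -69.9 kcal/mol reaction energy, from start to end of the path. For the climb itself, the computation gives a barrier that comes to 23.1 kcal/mol. The blind forecast of 22.0 kcal/mol for the barrier was 1.1 kcal/mol too low. Only one starting conformer and arrangement of the partners was followed.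

We turn to the bonds, and GFN2-xTB supplied the Wiberg bond orders and the charges. Across the alkyne carbons we read a C5-C7 bond order of 2.52 in the transition structure. The azide chain carries an N3-N9 bond order of 1.47 and an N9-N8 bond order of 2.10. On the forming bonds we read a C5-N3 bond order of 0.28 and a C7-N8 bond order of 0.24.

For scale, we write down C5-N3 at 1.35 Å at the product end of the path and C7-N8 at 1.36 Å at the path's end. Taking C5-N3 next, the computed structure shows a C5-N3 length of 2.08 Å in the transition structure. The guess of 2.12 Å for C5-N3 was 0.04 Å too long. On the other forming bond, the calculation places C7-N8 at 2.22 Å at the transition state, and the guess of 2.26 Å for C7-N8 turned out 0.04 Å too long.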